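In the four-membered ring of `C[C@H:4]1[O:1][CH:7]=[C:3]1CC#N`, C4 carries a methyl group and a hydrogen, C3 carries a cyanomethyl group, and C7 carries a single hydrogen; O1 links C4 to C7, and C3 and C7 share the ring's double bond. The step is drawn as `C[C@H:4]1[O:1][CH:7]=[C:3]1CC#N>>C/[CH:4]=[C:3](\CC#N)[CH:7]=[O:1]`. As drawn, from left to right, this step is a four-electron ring opening of a 2H-oxete. Reading across the arrow, O1-C4 breaks, O1-C7 rises to a double bond, C3-C4 rises to a double bond and C7-C3 drops to a single bond. In `C/[CH:4]=[C:3](/[CH:7]=[O:1])CC#N` the ring is gone: O1 remains on C7 alone, as a carbonyl oxygen, and the new carbon-carbon double bond has the methyl group at one end and the cyanomethyl group at the other.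

The saddle point of this step and the minima on both sides were optimised at B3LYP-D3(BJ)/def2-SVP, in the gas phase; each other level named below is a single point on those geometries. Two questions are open. How far does the barrier differ from the value at the geometry's own level when the energy is taken at M06-2X/6-311+G(d,p), and how far at ωB97X-D/def2-TZVP? And how high is the barrier at each of the three? For the energies that come, barriers are counted from the reactant at its lowest located minimum; unless something else is named they are given in electronic energy, in the gas phase, at B3LYP-D3(BJ)/def2-SVP.

The shifts come first. In electronic energy in the gas phase, the change from B3LYP-D3(BJ)/def2-SVP to M06-2X/6-311+G(d,p)//B3LYP-D3(BJ)/def2-SVP raises the barrier, counted from the reactant at its lowest located minimum, by 5.8 kcal/mol. Next, in electronic energy in the gas phase, the change from B3LYP-D3(BJ)/def2-SVP to ωB97X-D/def2-TZVP//B3LYP-D3(BJ)/def2-SVP raises the barrier, counted from the reactant at its lowest located minimum, by 3.3 kcal/mol.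

As for the barriers themselves, the barrier in electronic energy above the reactant at its lowest located minimum in the gas phase, always with the saddle point and the minima on both sides as optimised at B3LYP-D3(BJ)/def2-SVP, comes to 23.8 kcal/mol at B3LYP-D3(BJ)/def2-SVP, 29.6 kcal/mol at M06-2X/6-311+G(d,p) and 27.1 kcal/mol at ωB97X-D/def2-TZVP.

Now the step as a whole, from the reactant to the open-chain product. The calculation gives a -29.3 kcal/mol reaction energy in electronic energy between the separate, relaxed molecules of the two sides at B3LYP-D3(BJ)/def2-SVP in the gas phase. Next in the same order stands a -26.3 kcal/mol reaction energy in electronic energy between the separate, relaxed molecules of the two sides at M06-2X/6-311+G(d,p)//B3LYP-D3(BJ)/def2-SVP in the gas phase. The remaining entry is a -26.1 kcal/mol reaction energy in electronic energy between the separate, relaxed molecules of the two sides at ωB97X-D/def2-TZVP//B3LYP-D3(BJ)/def2-SVP in the gas phase.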